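Which groups sit at the reacting atoms of `CC[C:8]#[N+:5][CH2-:6].C[N:3]=[CH2:7]>>CC[C:8]1=[N:5][CH2:6][N:3](C)[CH2:7]1`? The step drawn here, read from left to right, is a 1,3-dipolar cycloaddition of a nitrile ylide to an imine.

The nitrile ylide carries an ethyl group on C8, which is triple-bonded to N5, the atom with the formal plus charge. N5 is joined to C6, a methylene end with the formal minus charge. In the imine, C7 is a methylene end double-bonded to N3, and N3 bears a methyl group.

Which bonds change? Two bonds form: C8-C7 joins the ethyl-bearing carbon to the methylene end of the imine, and C6-N3 joins the methylene end of the ylide to the imine nitrogen. C7-N3 drops to a single bond.

What comes out? The product is a neutral five-membered ring with two nitrogen atoms, and the triple bond of the ylide stands in it as a double bond.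

As its zero a barrier has the separated molecules; a solvent model enters by single points alone, on the geometries optimised in the gas phase; all barriers rest on electronic energies from B3LYP-D3(BJ)/def2-SVP. For this step a barrier of 2.6 kcal/mol in the gas phase stands beside one of 3.3 kcal/mol in a conductor-like polarizable continuum model of toluene, a shift of +0.7 kcal/mol with the change of medium. In the class as counted, 31 steps, this change of medium moves the barrier by +0.9 kcal/mol in the median; +0.4 kcal/mol to +1.6 kcal/mol covers eight of ten steps; this step is one of the counted; it lies within that span. Where a further step of this class comes in, the barrier in the conductor-like model of toluene is estimated as the one in the gas phase plus 0.9 kcal/mol; that estimate has a margin of 0.7 kcal/mol, the span's greatest distance from the median; the margin takes up the spread of the shift: how near a continuum model comes to a real solvent is another matter; with 0.7 kcal/mol of margin on 0.9 kcal/mol, eight cases of ten share the sign of the shift, while its size runs from +0.4 kcal/mol to +1.6 kcal/mol: which way is settled, how far is not. For the step at hand, 2.6 kcal/mol plus 0.9 kcal/mol gives 3.5 kcal/mol, while the conductor-like model of toluene gives 3.3 kcal/mol, and that leaves 0.2 kcal/mol, inside the margin; with nothing added the gap would be 0.7 kcal/mol.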